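Let us put the two molecules on the board: the diene `Br/[CH:1]=[CH:4]/[CH:9]=[CH2:8]` and the dienophile `COC(=O)[CH:3]=[CH2:2]`. All four paths start from this same pair, and what differs between them is the way the pair meets. In the diene, C1 carries the bromine and C8 is the methylene end. In the dienophile, C3 carries the ester group and C2 is the methylene end.

We can join the ends in two ways. The meta pairing is `Br/[CH:1]=[CH:4]/[CH:9]=[CH2:8].COC(=O)[CH:3]=[CH2:2]>>COC(=O)[C@H:3]1[CH2:8][CH:9]=[CH:4][C@@H:1](Br)[CH2:2]1`: C8-C3 forms and C1-C2 forms, and in the product C2 stands between the carbon with the bromine and the carbon with the ester group. The ortho pairing is `Br/[CH:1]=[CH:4]/[CH:9]=[CH2:8].COC(=O)[CH:3]=[CH2:2]>>COC(=O)[C@@H:3]1[C@H:1](Br)[CH:4]=[CH:9][CH2:8][CH2:2]1`: C8-C2 forms and C1-C3 forms, and the two groups end up on neighbouring ring carbons.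

Whichever pairing we draw, two bonds form and the product ring has six atoms. C9-C4 rises to a double bond. C8-C9 and C4-C1 each drop to a single bond, and C3-C2 drops to a single bond too.

Each pairing then goes by two names, endo and exo, with the same bonds changing. The meta pairing gives `COC(=O)[C@H]1CC=C[C@@H](Br)C1` by the endo path and `COC(=O)[C@@H]1CC=C[C@@H](Br)C1` by the exo path. The ortho pairing gives `COC(=O)[C@H]1CCC=C[C@H]1Br` by the endo path and `COC(=O)[C@H]1CCC=C[C@@H]1Br` by the exo path. The two products of a pairing differ at one stereocentre.

That leaves us with a fork of four branches and some open questions. What do the four transition states look like? How high is each barrier? Does the pairing or the name separate the paths, or neither?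

On all four paths the reacting atoms form a ring of six atoms, with the endo or exo name that the path carries, and the ester carbonyl group is s-cis to the reacting C3-C2 double bond. We need one convention on the board before we go on: bond orders are Wiberg bond orders in the IAO basis, at B3LYP-D3(BJ)/def2-SVP.

We start with the endo meta path, where C8-C3 and C1-C2 are forming. The optimised structure has 2.36 Å for C8-C3 and 2.16 Å for C1-C2 at the transition state of the endo meta path. How far have those two bonds come? On average the two forming bonds stand at 35% of their change in bond order.

Next we trace the endo ortho path, where the forming pair is C8-C2 and C1-C3. Its saddle point shows 2.06 Å for C8-C2 and 2.49 Å for C1-C3 at the transition state of the endo ortho path. And the progress of the pair? On average the two forming bonds stand at 36% of their change in bond order.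

Now we go back to the meta pairing under its other name. The exo meta path has 2.38 Å for C8-C3 and 2.14 Å for C1-C2 at the transition state of the exo meta path. For its bond orders, on average the two forming bonds stand at 35% of their change in bond order.

The fourth branch is the exo ortho path, and here the optimised structure has 2.07 Å for C8-C2 and 2.48 Å for C1-C3 at the transition state of the exo ortho path. Its forming pair gives the same kind of answer: on average the two forming bonds stand at 35% of their change in bond order.

Now the heights of the four barriers. Unless something else is named, an energy here is an electronic energy at ωB97M-V/def2-TZVP on geometries from B3LYP-D3(BJ)/def2-SVP in the gas phase, and a barrier is counted from the separated molecules. With that convention on the board, the four paths stand, in rising order of the barrier in electronic energy above the separated molecules at ωB97M-V/def2-TZVP//B3LYP-D3(BJ)/def2-SVP in the gas phase: the endo ortho path, 16.7 kcal/mol, and the exo ortho path, 16.7 kcal/mol, and the endo meta path, 17.1 kcal/mol, and the exo meta path, 17.2 kcal/mol, about the same.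

We look at the two ortho paths side by side: the barrier in electronic energy above the separated molecules at ωB97M-V/def2-TZVP//B3LYP-D3(BJ)/def2-SVP in the gas phase of the endo ortho path and that of the exo ortho path lie 0.0 kcal/mol apart, which counts as about the same. The endo ortho path and the exo ortho path lie too close to name a winner.

Now we set each meta path beside the endo ortho path. The barrier in electronic energy above the separated molecules at ωB97M-V/def2-TZVP//B3LYP-D3(BJ)/def2-SVP in the gas phase of the endo ortho path and that of the endo meta path lie 0.4 kcal/mol apart, which counts as about the same. The barrier in electronic energy above the separated molecules at ωB97M-V/def2-TZVP//B3LYP-D3(BJ)/def2-SVP in the gas phase of the endo ortho path and that of the exo meta path lie 0.5 kcal/mol apart, which counts as about the same. Across the whole fork, the calculation has a range of 0.5 kcal/mol between the lowest and the highest value of the barrier in electronic energy above the separated molecules at ωB97M-V/def2-TZVP//B3LYP-D3(BJ)/def2-SVP in the gas phase in the series.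

What about the shape of the transition states? How evenly do the two forming bonds share the work on each path? In rising order of the synchronicity at the transition state: the endo ortho path, 0.71, and the exo ortho path, 0.72, about the same; the endo meta path, 0.85, and the exo meta path, 0.85, about the same.

On the ortho pairing, which forming bond has come further? C8-C2 is further along than C1-C3 at the transition state of the endo ortho path, and C8-C2 is further along than C1-C3 at the transition state of the exo ortho path.

Where on the way from the separated molecules to the ring do these saddle points stand? The transition state is early in all four paths.

One question remains, and it concerns the products at the far side of the fork. How do the four reaction energies line up? In rising order of the reaction energy in electronic energy between the separate, relaxed molecules of the two sides at ωB97M-V/def2-TZVP//B3LYP-D3(BJ)/def2-SVP in the gas phase: the exo meta path, -49.4 kcal/mol, and the endo ortho path, -49.0 kcal/mol, and the exo ortho path, -48.5 kcal/mol, about the same; the endo meta path, -47.4 kcal/mol.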